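`C1CCC([S:11][C@@H:1]2[C@H:4]([NH:8]C(=O)C)[C@@H:6]([OH:5])[C@@H:9]([C@@H:7]([CH2:3]O)[O:2]2)[OH:10])CC1`

The part that moves is the ring C4-C1-O2-C7-C9-C6, which carries an acetamido nitrogen on C4, a cyclohexylthio sulfur on C1, a hydroxymethyl carbon on C7, and hydroxyl oxygens on C9 and C6: `C1CCC([S:11][C@@H:1]2[C@H:4]([NH:8]C(=O)C)[C@@H:6]([OH:5])[C@@H:9]([C@@H:7]([CH2:3]O)[O:2]2)[OH:10])CC1`. The origin of geometries and energies is OrbMol v2 (a neural network potential). The chair is the one in which N8 on C4 is equatorial, S11 on C1 is axial, C3 on C7 is equatorial, O10 on C9 is equatorial and O5 on C6 is equatorial. The step is a tetrahydropyran ring passing out of its chair.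

The forecaster, shown only the drawing and the motion, began from a very favourable chair, with S11 axial on C1 and its bond anti to a lone pair on O2. Leaving that chair was taken to carry several costs: torsional strain from eclipsing along C4-C6 and C6-C9 in a half-chair or envelope-like region, partial loss of that alignment as the C1-S11 bond rotated, and movement of N8, O5, O10 and C3 toward flagpole or pseudo-axial positions. Some relief was set against these costs, for the long carbon-sulfur bonds made C1 a soft corner where S11 could reach a pseudo-equatorial position in a twist form. The hydroxymethyl group, O5, O10 and the amide could also form new hydrogen bonds across the twisted ring, though the chair already held a chain of hydroxyl contacts and the net gain seemed modest. The forecaster therefore put the barrier near that of an ordinary substituted pyranose, with the transition region near a half-chair around C1 and O2. The product was pictured as a skew form, kept by hydrogen bonding from lying much above the chair.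

The two minima are a chair and a boat-like form. The total pucker of the ring is 0.58 Å in the chair, 0.63 Å in the transition structure and 0.76 Å in the boat-like form. Gas-phase electronic energy is meant, counted from the starting form. Leaving the chair costs a barrier of 11.8 kcal/mol. The path began from a single initial conformer. For the barrier the forecast was 10.5 kcal/mol, 1.3 kcal/mol too low. Counted from the start, the final form is 10.0 kcal/mol higher. The guess of 6.0 kcal/mol for the end minus the start was 4.0 kcal/mol too low. The profile also carries a return barrier of 1.8 kcal/mol. The potential mimics ωB97M-V with def2-TZVPD. A chair with an axial group need not be the lower of the ring's two chairs. The step ends short of the opposite chair, which was left out.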